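`[CH:1]#[N+:6][NH-:5].CC/[CH:2]=[CH:4]\C>>CC[C@H:2]1[NH:5][N:6]=[CH:1][C@H:4]1C`

`[CH:1]#[N+:6][NH-:5].C/[CH:4]=[CH:2]\C#N>>C[C@H:4]1[CH:1]=[N:6][NH:5][C@H:2]1C#N`

Each of the two reactions drawn here, read from left to right, is a 1,3-dipolar cycloaddition of a nitrile imine to an alkene.

Common to the ethyl member and the cyano member is the nitrile imine `[CH:1]#[N+:6][NH-:5]`, a chain of C1, N6 and N5 with C1 triple-bonded to N6, a positive formal charge on N6 and a negative formal charge on N5. Its partner in each member is an alkene with the double bond C4-C2 and a methyl group on C4. In both members two bonds form, C1-C4 and N5-C2; C4-C2 drops to a single bond, and C1-N6 drops to a double bond. The one group that changes stands on C2: an ethyl group in the ethyl member, a cyano group in the cyano member. It therefore sits directly on an atom that gains a bond, the one to N5. Each product is a ring of five atoms, C2, N5, N6, C1 and C4, with a hydrogen on N5.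

The zero of both barriers is the separated molecules; the barriers are told in electronic energy, in the gas phase; both levels are asked on one set of geometries, optimised at B3LYP-D3(BJ)/def2-SVP; two barriers that lie 1.0 kcal/mol or less apart count as too close to call.

The ethyl member comes to a barrier of 10.8 kcal/mol at M06-2X/def2-TZVP, the cyano member to one of 7.0 kcal/mol: the two lie 3.8 kcal/mol apart, and the cyano member has the lower barrier.

At ωB97M-V/def2-TZVP one finds a barrier of 9.6 kcal/mol for the ethyl member and of 6.3 kcal/mol for the cyano member; the cyano member's is the lower by 3.3 kcal/mol.

With the change of level the ethyl member's barrier moves by -1.2 kcal/mol and the cyano member's by -0.7 kcal/mol; the gap between the two, counted as the cyano member's barrier less the ethyl member's, changes from -3.8 kcal/mol to -3.3 kcal/mol, by 0.5 kcal/mol.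

Over 115 counted pairs, made of 134 reactions of this class, the median size of a barrier's move is 1.4 kcal/mol, that of a gap's move 0.2 kcal/mol; 0.4 kcal/mol or less holds for eight of ten gaps; where the gap is called at M06-2X/def2-TZVP, in 83 pairs, the order holds at ωB97M-V/def2-TZVP in 81, turns in none and is too close to call in 2; this pair is among those counted.

Where a further pair of the class comes in, the gap at M06-2X/def2-TZVP carries over to ωB97M-V/def2-TZVP as it is, within 0.4 kcal/mol in eight cases of ten; against a gap's 0.2 kcal/mol, a barrier's own median move is 1.4 kcal/mol: twice as much or more; the 0.4 kcal/mol comes from the spread of the gaps' moves and holds nothing of the error of either level.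

Worked on this pair: a move of 0.5 kcal/mol, beyond the 0.4 kcal/mol that eight of ten keep; the cyano member has the lower barrier at M06-2X/def2-TZVP and at ωB97M-V/def2-TZVP alike: the order holds.

How often such an estimate holds was counted on some computed cases of the class; for further cases it may hold less often.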